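`CC[CH:7]([OH:9])[CH:3](C)N.[CH2:8]=[CH2:2]`

Note to self: read the groups off the drawing before anything else. C7 carries the hydroxyl group (O9 with H9) and an ethyl group. Its neighbour C3 carries an amino group and a methyl group. The partner is plain ethylene, C2 and C8, with no substituent on either carbon. The reaction as drawn: `CC[CH:7]([OH:9])[CH:3](C)N.[CH2:8]=[CH2:2]>>CC[CH:7]=[O:9].C[CH:3](N)[CH2:2][CH3:8]`.

Two bonds form, C8-H9 and C3-C2, and two break, H9-O9 and C3-C7. C7-O9 gains double-bond character and C2-C8 drops to a single bond. The reacting atoms O9, C7, C3, C2, C8 and H9 make a ring of six atoms at the transition state.

The forecaster pictured an ene-type transfer that would cut a carbon-carbon single bond. The forecaster judged that cleavage to be the demanding part of the step. The nitrogen lone pair on C3 should spread the charge building there, so C3-C7 should change before C3-C2. The forecaster reasoned that no stable species could sit between the two ends, so the step should pass one saddle in a single stage. With a favourable outcome and a demanding cleavage, the transition state should sit near the middle of the path.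

Now the path itself. For these notes, what follows is electronic energy at B3LYP-D3(BJ)/def2-SVP in the gas phase wherever nothing else is named, with each barrier counted from the complex of the two partners. One more convention: the bond orders are of Wiberg's kind, in the IAO basis.

Follow H9 between O9 and C8, and C3 between C7 and C2: at 49% of the stretch of the path in which the bonds change the electronic energy at B3LYP-D3(BJ)/def2-SVP in the gas phase is 79.7 kcal/mol above the complex of the two partners, with C8-H9 at 1.56 Å (bond order 0.20), C3-C2 at 2.41 Å (0.21), H9-O9 at 1.03 Å (0.65), C3-C7 at 2.34 Å (0.51).

Where does the transition state lie? The transition state lies at 55% of the stretch of the path in which the bonds change. For its position in terms of the bonds, the blind forecast that the transition state would be central holds: the four forming and breaking bonds have made 47% of their change in bond order at the transition state, on average: by that measure (under 40% early, over 60% late) it is central; where it lies on the way, in per cent of the stretch, is another measure. The blind forecast that the path would run in one stage holds: the path has a single stage.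

How high is the saddle point? The computed value is a 94.7 kcal/mol barrier in electronic energy above the complex of the two partners at ωB97M-V/def2-TZVP//B3LYP-D3(BJ)/def2-SVP in the gas phase. The path itself has an 82.9 kcal/mol barrier in electronic energy above the complex of the two partners at B3LYP-D3(BJ)/def2-SVP in the gas phase. The blind forecast of 44.0 kcal/mol for the barrier in electronic energy above the complex of the two partners at B3LYP-D3(BJ)/def2-SVP in the gas phase came out 38.9 kcal/mol too low.

How far along the stretch do C3-C7 and C3-C2 get their change? C3-C7 reaches half of its change at 50% of the stretch of the path in which the bonds change, and C3-C2 reaches half of its change at 59% of that stretch. Regarding this pair of bonds, the blind forecast that C3-C7 would change before C3-C2 along the path has the numbers leaning in its favour: they put C3-C7 ahead, though not by enough on every measure for a firm call.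

Back to H9 and C3 for the last look, with C8 and C2 as their new partners: at 99% of the stretch of the path in which the bonds change the electronic energy at B3LYP-D3(BJ)/def2-SVP in the gas phase is 30.7 kcal/mol above the complex of the two partners, with C8-H9 at 1.08 Å (bond order 0.91), C3-C2 at 1.88 Å (0.91), H9-O9 at 1.81 Å (0.04), C3-C7 at 2.61 Å (0.03). The point at 99% of that stretch is not the path's end: its energy stands 46.9 kcal/mol above the minimum at the product end of the path. The calculation gives a -16.2 kcal/mol reaction energy in electronic energy between the minima at the two ends of the path at B3LYP-D3(BJ)/def2-SVP in the gas phase.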